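For `C[Si](C)(C)[c:6]1[cH:8][cH:7]oc(=O)[cH:5]1.Br[C:9]#[CH:1]>>C[Si](C)(C)[C:6]1=[CH:8][C@H:7]2OC(=O)[C@@H:5]1[C:9](Br)=[CH:1]2`, which bonds change between which atoms, and where does the barrier of this step stand among the steps of its class?

Two bonds have to be made, C5-C9 and C7-C1, and the list of bonds to be broken is empty. The step drawn here, read from left to right, is a Diels-Alder reaction of a 2-pyrone with an alkyne.

The pyrone `C[Si](C)(C)[c:6]1[cH:8][cH:7]oc(=O)[cH:5]1` is a six-membered ring of five carbons and one oxygen. Going round from the ring oxygen, the atoms are the carbonyl carbon, C5, C6, C8 and C7, and C7 closes the ring back to that oxygen. C5 bears one hydrogen and stands next to the carbonyl carbon. C7 bears one hydrogen and stands next to the ring oxygen. C6 bears the trimethylsilyl group, and C8 bears one hydrogen. Written with localised bonds, the ring holds the double bonds C5-C6 and C8-C7, joined by the single bond C6-C8.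

The alkyne `[CH:1]#[C:9]Br` has two carbons: C9 bears the bromine and C1 bears a hydrogen. The bromine-bearing C9 bonds to C5, beside the carbonyl carbon, and C1 bonds to C7, beside the ring oxygen.

On the way to the product `C[Si](C)(C)[C:6]1=[CH:8][C@@H:7]2[CH:1]=[C:9](Br)[C@H:5]1C(=O)O2`, C5-C6 and C8-C7 each drop to a single bond, C6-C8 rises to a double bond, and C9-C1 drops to a double bond. The new six-membered carbon ring runs through C5, C6, C8, C7, C1 and C9, and the carbonyl carbon and the ring oxygen now span C5 and C7 as a bridge. C5 and C7 each carry four single bonds, one of them to hydrogen. The bromine sits on the double bond at C9, and the trimethylsilyl group sits on the double bond at C6.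

Both barriers are electronic energies in the gas phase, counted from the separated molecules, on geometries from B3LYP-D3(BJ)/def2-SVP. +2.9 kcal/mol: by so much this step's barrier moves from B3LYP-D3(BJ)/def2-SVP, 17.2 kcal/mol, to B3LYP-D3(BJ)/def2-TZVP, 20.1 kcal/mol. Of its class 163 steps are computed alike: for them that move has a median of +3.7 kcal/mol, and eight of ten lie between +2.9 kcal/mol and +4.6 kcal/mol: this step lies at the lower edge of that span. A next step of this class computed alike: its barrier at B3LYP-D3(BJ)/def2-SVP plus the class's median, give or take 0.9 kcal/mol, is what to expect at B3LYP-D3(BJ)/def2-TZVP: it held in eight of ten or more of these steps. On this step itself 17.2 kcal/mol with the median added gives 20.9 kcal/mol, 0.8 kcal/mol from the 20.1 kcal/mol at B3LYP-D3(BJ)/def2-TZVP: within that allowance; taken as it is, the barrier at B3LYP-D3(BJ)/def2-SVP misses that at B3LYP-D3(BJ)/def2-TZVP by 2.9 kcal/mol; this step is one of the 163 steps counted.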